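`O=[N+:5]([O-])[C@:2](c1ccoc1)(C1CC1)[C:7](=[O:4])[O-:6]`

How high is the barrier of this step, given that one saddle point can be quoted as several numbers?

Look first at C2, the carbon at the centre of the change. It carries four groups: the nitro group through N5, a furan ring, a cyclopropyl ring and the carboxylate carbon C7, whose oxygens are O4 and O6. Here is the step as drawn: `O=[N+:5]([O-])[C@:2](c1ccoc1)(C1CC1)[C:7](=[O:4])[O-:6]>>[O:4]=[C:7]=[O:6].[O-][N+:5]([O-])=[C:2](c1ccoc1)C1CC1`. As drawn, from left to right, this step is a loss of carbon dioxide from a nitroacetate anion. C7-C2 breaks, C2-N5 rises to a double bond, O6-C7 rises to a double bond, and the double bond from N5 to a nitro oxygen drops to a single bond. On the right, C2 still carries the furan ring, the cyclopropyl ring and N5.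

From the structures alone, one would expect the electron pair left on C2 to spread into the nitro group. The forecaster reasoned that the nitro group would accept the developing charge readily as the bond lengthens. It thought the furan ring could spread the charge further. The forecaster argued that stretching a carbon-carbon single bond should still cost energy. It reasoned that the surrounding continuum would favour the localized carboxylate charge of the reactant somewhat over the delocalized charge of the transition state. The forecaster weighed these effects to guess a barrier. The forecaster expected the products to lie below the reactant, with carbon dioxide released and the charge delocalized on the anion left behind.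

To put numbers on all this, we need a convention: unless the sentence names something else, read every energy as electronic energy at ωB97M-V/def2-TZVP on geometries from B3LYP-D3(BJ)/ma-def2-SVP (with p functions on hydrogen) in a conductor-like polarizable continuum model of water and every barrier as measured from the reactant at its lowest located minimum; the geometries were optimised in that medium too. The saddle point then stands at a 16.2 kcal/mol barrier above the reactant at its lowest located minimum, in electronic energy at ωB97M-V/def2-TZVP//B3LYP-D3(BJ)/ma-def2-SVP (with p functions on hydrogen) in a conductor-like polarizable continuum model of water. As for the height of this climb, the blind forecast of 21.0 kcal/mol for the barrier in electronic energy above the reactant at its lowest located minimum at ωB97M-V/def2-TZVP//B3LYP-D3(BJ)/ma-def2-SVP (with p functions on hydrogen) in a conductor-like polarizable continuum model of water turned out 4.8 kcal/mol too high.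

Now go through the kinds of energy, beginning from that bare electronic figure. With zero-point energy included, the step shows a 14.7 kcal/mol barrier above the reactant at its lowest located minimum, in electronic energy with zero-point energy at ωB97M-V/def2-TZVP//B3LYP-D3(BJ)/ma-def2-SVP (with p functions on hydrogen) in a conductor-like polarizable continuum model of water. Enthalpy brings a 14.8 kcal/mol barrier above the reactant at its lowest located minimum, in enthalpy at ωB97M-V/def2-TZVP//B3LYP-D3(BJ)/ma-def2-SVP (with p functions on hydrogen) in a conductor-like polarizable continuum model of water. Free energy in its harmonic form gives a 14.3 kcal/mol barrier above the reactant at its lowest located minimum, in free energy (harmonic, 1 atm) at ωB97M-V/def2-TZVP//B3LYP-D3(BJ)/ma-def2-SVP (with p functions on hydrogen) in a conductor-like polarizable continuum model of water.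

Soft vibrations call for one further decision. The treatment of low modes after Grimme gives each vibration an entropy between that of a harmonic oscillator and that of a free rotor, closer to the rotor the softer the vibration, while zero-point energy and enthalpy stay harmonic. With that treatment the calculation has a 14.4 kcal/mol barrier above the reactant at its lowest located minimum, in free energy (low modes after Grimme, 1 atm) at ωB97M-V/def2-TZVP//B3LYP-D3(BJ)/ma-def2-SVP (with p functions on hydrogen) in a conductor-like polarizable continuum model of water. For the other standard state, the harmonic treatment comes to a 14.3 kcal/mol barrier above the reactant at its lowest located minimum, in free energy (harmonic, 1 M) at ωB97M-V/def2-TZVP//B3LYP-D3(BJ)/ma-def2-SVP (with p functions on hydrogen) in a conductor-like polarizable continuum model of water. The treatment after Grimme comes to a 14.4 kcal/mol barrier above the reactant at its lowest located minimum, in free energy (low modes after Grimme, 1 M) at ωB97M-V/def2-TZVP//B3LYP-D3(BJ)/ma-def2-SVP (with p functions on hydrogen) in a conductor-like polarizable continuum model of water.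

Where does the count start? A second starting point sits on the path itself, and from it the calculation reaches a 15.0 kcal/mol barrier above the minimum at the reactant end of the path, in electronic energy at ωB97M-V/def2-TZVP//B3LYP-D3(BJ)/ma-def2-SVP (with p functions on hydrogen) in a conductor-like polarizable continuum model of water.

That leaves the question of where the step leads. The path ends at a reaction energy of 3.8 kcal/mol between the minima at the two ends of the path, in electronic energy at ωB97M-V/def2-TZVP//B3LYP-D3(BJ)/ma-def2-SVP (with p functions on hydrogen) in a conductor-like polarizable continuum model of water. The geometry method gives a reaction energy of 0.7 kcal/mol between the minima at the two ends of the path, in electronic energy at B3LYP-D3(BJ)/ma-def2-SVP (with p functions on hydrogen) in a conductor-like polarizable continuum model of water. Full separation brings a reaction energy of 8.5 kcal/mol between the separate, relaxed molecules of the two sides, in electronic energy at ωB97M-V/def2-TZVP//B3LYP-D3(BJ)/ma-def2-SVP (with p functions on hydrogen) in a conductor-like polarizable continuum model of water. The blind forecast of -8.0 kcal/mol for the reaction energy in electronic energy between the separate, relaxed molecules of the two sides at ωB97M-V/def2-TZVP//B3LYP-D3(BJ)/ma-def2-SVP (with p functions on hydrogen) in a conductor-like polarizable continuum model of water turned out 16.5 kcal/mol too low.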